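Step to come back to later, reaction as drawn: `[CH2:9]=[CH2:3].C[C:7](=[O:6])[O:8][OH:4]>>[CH2:9]1[CH2:3][O:4]1.C[C:7]([OH:6])=[O:8]`. As drawn, from left to right, this step is an epoxidation of an alkene by a peracid (the Prilezhaev reaction).

Start with what sits at the reacting atoms. One partner is ethene, `[CH2:9]=[CH2:3]`: C9 and C3 are joined by a double bond, each carries two hydrogens, and neither end has a substituent. The other partner is peracetic acid, `C[C:7](=[O:6])[O:8][OH:4]`. C7 is its carbonyl carbon, bearing a methyl group, a double bond to O6 and a single bond to O8. O8 is joined to O4 through the peroxide link, and O4 is the end of that chain, bonded to O8 and H4 and to nothing else. So O4 is the atom that gets handed over to the alkene, and both of the bonds it starts with are lost.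

Now the changes, atom by atom. O4-O8 breaks and O4-H4 breaks. C9-O4 forms and C3-O4 forms, a new bond at each alkene carbon, and C9-C3 drops to a single bond. On the acid side, H4-O6 forms, which puts the hydrogen from O4 on the former carbonyl oxygen. C7-O6 drops to a single bond, and O8-C7 rises to a double bond. The methyl group on C7 and the four hydrogens on C9 and C3 stay out of all this.

New on the right is a three-membered ring of C9, C3 and O4, `C1CO1`, and beside it stands acetic acid, `CC(=O)O`.

Both barriers are electronic energies in the gas phase, counted from the separated molecules, on geometries from B3LYP-D3(BJ)/def2-SVP. Between B3LYP-D3(BJ)/def2-SVP and ωB97M-V/def2-TZVP this step's barrier moves by +10.4 kcal/mol: from 16.0 kcal/mol to 26.4 kcal/mol. Eight of ten of the 149 steps of its class computed alike show a move between +10.9 kcal/mol and +13.4 kcal/mol, with a median of +12.4 kcal/mol: this step lies under the lower end of that span. What to allow for on a next step of this class computed alike: 1.5 kcal/mol around the barrier at B3LYP-D3(BJ)/def2-SVP with the class's median added, as in eight of ten or more of these steps. For this step the sum did not come within the allowance: 28.4 kcal/mol, 2.0 kcal/mol from its barrier at ωB97M-V/def2-TZVP.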